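A: In `C[C:3]([CH3:10])=[C:2](C)[N-:6][N+:8]#[C:5]C1OCCO1>>C[C:3](=[CH2:10])/[C:2](C)=[N:6]\[N:8]=[CH:5]\C1OCCO1`, the bond to make is H10-C5 and the bond to break is H10-C10. H10 leaves C10, a methyl carbon on C3, and ends up on C5, the carbon that carries the five-membered ring with two oxygens.

B: What else differs between the two drawings?

A: C10-C3 rises to a double bond, C3-C2 drops to a single bond, and C2-N6 rises to a double bond. N8-C5 is drawn triple on the left and double on the right. The formal charges on N6 and N8 stand on the left side alone.

B: What kind of step do we have, then?

A: The step drawn here, read from left to right, is a [1,6] shift of hydrogen from a methyl group, cis to the dipole on the far carbon of the vinyl group, to the nitrile carbon of an N-vinyl nitrile imine, giving an azine. This shift is one of two rival steps of this nitrile imine, and this calculation does not show it to beat the other, ring closure to a 4H-pyrazole.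

B: Where do the structures come from?

A: The saddle point and the minima on both sides were optimised at B3LYP-D3(BJ)/def2-SVP. The two other levels, B3LYP-D3(BJ)/6-31G(d) and B3LYP-D3(BJ)/def2-TZVP, are single points on those geometries.

B: Two questions are open. How high is the barrier for moving H10, and how far does that number differ from level to level?

A: First the convention. Energies are given in electronic energy at B3LYP-D3(BJ)/def2-SVP in the gas phase and a barrier is counted from the reactant at its lowest located minimum, unless something else is named.

B: Take the shifts before the barriers. What does going to B3LYP-D3(BJ)/6-31G(d) do?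

A: For this saddle point, in electronic energy in the gas phase, the change from B3LYP-D3(BJ)/def2-SVP to B3LYP-D3(BJ)/6-31G(d)//B3LYP-D3(BJ)/def2-SVP moves the barrier, counted from the reactant at its lowest located minimum, by 0.7 kcal/mol: the two values count as about the same.

B: And going to B3LYP-D3(BJ)/def2-TZVP?

A: As computed, in electronic energy in the gas phase, the change from B3LYP-D3(BJ)/def2-SVP to B3LYP-D3(BJ)/def2-TZVP//B3LYP-D3(BJ)/def2-SVP moves the barrier, counted from the reactant at its lowest located minimum, by 0.5 kcal/mol: the two values count as about the same.

B: Now the barriers themselves, level by level.

A: In the calculation, with the saddle point and the minima on both sides kept as optimised at B3LYP-D3(BJ)/def2-SVP, the barrier in electronic energy above the reactant at its lowest located minimum in the gas phase comes to 24.7 kcal/mol at B3LYP-D3(BJ)/def2-SVP, 24.0 kcal/mol at B3LYP-D3(BJ)/6-31G(d) and 25.2 kcal/mol at B3LYP-D3(BJ)/def2-TZVP.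

B: What about the energy of the whole step, from the nitrile imine to the azine?

A: Between `CC(C)=C(C)[N-][N+]#CC1OCCO1` and `C=C(C)/C(C)=N\N=C\C1OCCO1` the calculation places a -18.5 kcal/mol reaction energy at B3LYP-D3(BJ)/def2-SVP in the gas phase, in electronic energy, between the reactant and the product, each at its lowest located minimum. Next comes a -20.1 kcal/mol reaction energy at B3LYP-D3(BJ)/6-31G(d)//B3LYP-D3(BJ)/def2-SVP in the gas phase, in electronic energy, between the reactant and the product, each at its lowest located minimum. The third level brings a -19.0 kcal/mol reaction energy at B3LYP-D3(BJ)/def2-TZVP//B3LYP-D3(BJ)/def2-SVP in the gas phase, in electronic energy, between the reactant and the product, each at its lowest located minimum.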